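The discussion of this step opens with frontier orbital energies, and these belong to two molecules: partner A is `C=C[C:5]#[N+:2][O-:6]`, which bears N2, C5 and O6, and partner B is `C/[N:9]=[CH:1]/CCC#N`, which bears C1 and N9. As a convention for all that comes, unless the sentence names something else, read every energy as electronic energy at ωB97M-V/def2-TZVP on geometries from B3LYP-D3(BJ)/def2-SVP in the gas phase and every barrier as measured from the separated molecules. The calculation places the HOMO of partner A at -6.8 eV at B3LYP-D3(BJ)/def2-SVP and the LUMO of partner A at -1.6 eV at B3LYP-D3(BJ)/def2-SVP. Beside these stand the HOMO of partner B at -7.1 eV at B3LYP-D3(BJ)/def2-SVP and the LUMO of partner B at -0.5 eV at B3LYP-D3(BJ)/def2-SVP. Which pairing of an occupied with an empty orbital lies closer? The gap from the HOMO of partner B to the LUMO of partner A at B3LYP-D3(BJ)/def2-SVP, 5.5 eV, is smaller than the gap from the HOMO of partner A to the LUMO of partner B at B3LYP-D3(BJ)/def2-SVP, 6.3 eV.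

Drawn in full, the step is `C=C[C:5]#[N+:2][O-:6].C/[N:9]=[CH:1]/CCC#N>>C=C[C:5]1=[N:2][O:6][C@H:1](CCC#N)[N:9]1C`. The step drawn here, read from left to right, is a 1,3-dipolar cycloaddition of a nitrile oxide to an imine. Two bonds form, C5-N9 and O6-C1, and the product holds a five-membered ring through C5, N2, O6, C1 and N9. C5-N2, drawn triple on the left, is drawn double in the product, and N9-C1 drops to a single bond. As for the groups on the reacting atoms, C5 carries a vinyl group, N9 a methyl group, and C1 a hydrogen and a cyanoethyl chain. This leaves several questions open. How long are the two new bonds at the transition state? How far has each come there? Does one transition state carry the whole change, and where on the path does it stand?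

The optimised saddle point has 2.03 Å for C5-N9 and 2.54 Å for O6-C1 at the transition state. The product end of the path has a C5-N9 distance of 1.41 Å at the product end of the path and an O6-C1 distance of 1.44 Å. For the progress of these bonds, charges are IAO charges and bond orders are Wiberg bond orders in the IAO basis, at B3LYP-D3(BJ)/def2-SVP. In these terms, the bond order of C5-N9 at the transition state, 0.33, is larger than that of O6-C1, 0.14. C5-N9 has covered 30% of the way to its product bond order at the transition state, and O6-C1 has covered 15% of the way to its product bond order. On average the two forming bonds stand at 23% of their change in bond order. The saddle point is early. As for the sequence, along the path O6-C1 lags behind C5-N9. The path runs in two stages through a single transition state, with no minimum between them.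

Which partner supplies electrons on the way to this point? Partner B has given up 0.11 e of charge at the transition state, and partner A has taken up 0.11 e of charge at the transition state. What does it cost to bend each partner into its transition-state shape? The electronic distortion energy of partner B at B3LYP-D3(BJ)/def2-SVP in the gas phase, 4.1 kcal/mol, is smaller than that of partner A, 18.5 kcal/mol. Against that cost stands an electronic interaction energy of -18.4 kcal/mol between the two distorted partners at the transition state at B3LYP-D3(BJ)/def2-SVP in the gas phase.

How high, then, is the climb? The calculation gives a barrier of 8.4 kcal/mol above the separated molecules, in electronic energy at ωB97M-V/def2-TZVP//B3LYP-D3(BJ)/def2-SVP in the gas phase. Where does the step end? Its endpoint comes out at a reaction energy of -45.3 kcal/mol between the separate, relaxed molecules of the two sides, in electronic energy at ωB97M-V/def2-TZVP//B3LYP-D3(BJ)/def2-SVP in the gas phase.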